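`CO/[CH:8]=[CH:4]/COC/[CH:6]=[C:2](\C(F)(F)F)[CH:1]=[CH2:3]`

The drawn structures place a methoxy group on C8 and a trifluoromethyl group on C2, with a methylene end at C3: `CO/[CH:8]=[CH:4]/COC/[CH:6]=[C:2](\C(F)(F)F)[CH:1]=[CH2:3]>>CO[C@@H:8]1[CH2:3][CH:1]=[C:2](C(F)(F)F)[C@H:6]2COC[C@H:4]21`. As drawn, from left to right, this step is an intramolecular Diels-Alder reaction.

The reactant `[CH2:3]=[CH:1]/[C:2](=[CH:6]/COC/[CH:4]=[CH:8]/OC)C(F)(F)F` is one open chain with an ether oxygen in its middle. On one side of that oxygen a methylene group joins C4, and C4 is double-bonded to C8, which carries the methoxy group and one hydrogen. On the other side a second methylene group joins C6, and C6 is double-bonded to C2. C2 carries the trifluoromethyl group and is singly bonded to C1, and C1 is double-bonded to the methylene carbon C3. The four carbons C3, C1, C2 and C6 make up the conjugated diene, and C8 and C4 make up the alkene. The three atoms between C4 and C6, methylene, oxygen and methylene, tie the diene to the alkene within the one molecule.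

Two bonds form: C3-C8 joins the methylene end of the diene to the carbon with the methoxy group, and C6-C4 joins the two carbons that carry the tether. C3-C1 drops to a single bond, C2-C6 drops to a single bond, and C8-C4 drops to a single bond, while C1-C2 rises to a double bond. The product `CO[C@@H:8]1[CH2:3][CH:1]=[C:2](C(F)(F)F)[C@H:6]2COC[C@H:4]21` holds two new rings that share C6-C4: a six-membered carbocycle and a five-membered ring containing the oxygen. C8 now bears the methoxy group as a ring carbon, C3 is a ring methylene group, C2 keeps the trifluoromethyl group on the new double bond, and C6 and C4 each bear one hydrogen at the ring fusion.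

Counted from the reactant at its lowest located minimum: electronic energies, gas phase, geometries from B3LYP-D3(BJ)/def2-SVP throughout. This step's barrier is 23.7 kcal/mol at B3LYP-D3(BJ)/def2-SVP and 26.1 kcal/mol at B3LYP-D3(BJ)/def2-TZVP: it moves by +2.4 kcal/mol. For that change the class's median is +2.9 kcal/mol over 329 steps computed alike; eight of ten lie between +1.6 kcal/mol and +4.2 kcal/mol; this step lies inside that span. In eight of ten or more of these steps the class's median, added to the barrier at B3LYP-D3(BJ)/def2-SVP, gave the barrier at B3LYP-D3(BJ)/def2-TZVP to within 1.3 kcal/mol: on a next step of the class computed alike allow for that much. For this step too the sum came within the allowance: 26.6 kcal/mol, 0.5 kcal/mol from its barrier at B3LYP-D3(BJ)/def2-TZVP.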